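Take the groups first, and read them off the reaction as drawn: `COc1cccc([C:3]2=[CH:2][C@@H:1](C)[N:8]=[N:4][CH2:7]2)c1>>COc1cccc([C:3](/[CH:2]=[CH:1]/C)=[CH2:7])c1.[N:8]#[N:4]`. On the left you have a ring of six atoms, and it holds two double bonds. One ring carbon, C3, carries a benzene ring with a methoxy group in the meta position. Its neighbour C2 carries a single hydrogen, and C3 and C2 share the carbon-carbon double bond of the ring. Go one atom on from C2 and you reach C1, which carries a methyl group and one hydrogen. Go the other way from C3 and you reach C7, a methylene carbon with no group on it. C1 is bonded to N8, C7 is bonded to N4, and N8 and N4 share the nitrogen-nitrogen double bond. On the right of the arrow there is no ring left: you see an open diene with the aryl group on C3, and you see dinitrogen.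

As drawn, from left to right, this step is a retro-Diels-Alder loss of dinitrogen from a 3,6-dihydropyridazine to a diene.

Which bonds have to change? Compare the two sides atom by atom. C1-N8 breaks and C7-N4 breaks, so two bonds break, and no bond forms between atoms that were apart. C1-C2 rises to a double bond, and C3-C7 rises to a double bond. C2-C3 drops to a single bond. N4-N8 ends as the triple bond of dinitrogen.

What would you expect from these structures alone? Here is what a forecaster reasoned with no number in hand. The forecaster reasoned that making the strong nitrogen-nitrogen triple bond and a conjugated diene should release a great deal of energy. It reasoned that so strong a pull should place the transition state early. The forecaster expected both carbon-nitrogen bonds to break in a single event, and it concluded that the path should have one stage. The forecaster argued that the methyl group on C1 should stabilise the emerging partial radical or cationic character there better than the unsubstituted C7 could, and that C1-N8 should therefore lengthen ahead of C7-N4. The forecaster thought that stretching two carbon-nitrogen bonds at once would cost energy, and it judged the barrier by weighing that cost against the pull.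

Now follow the atoms along the path. Energies are given in electronic energy at B3LYP-D3(BJ)/def2-SVP in the gas phase, unless something else is named, and a barrier is counted from the minimum at the reactant end of the path. By bond order is meant the Wiberg bond order in the IAO basis, by charge the IAO charge. Keep your eye on two things at each stop: the energy, and the two carbon-nitrogen bonds, with their lengths and their bond orders.

Take a stop on the climb. At 24% of the stretch of the path in which the bonds change the electronic energy at B3LYP-D3(BJ)/def2-SVP in the gas phase is 8.9 kcal/mol above the minimum at the reactant end of the path, with C1-N8 at 1.85 Å (bond order 0.59), C7-N4 at 1.73 Å (0.70).

Where, then, is the top? The transition state comes at 28% of the stretch of the path in which the bonds change. And how high is it? The calculation arrives there with a barrier in electronic energy above the minimum at the reactant end of the path at B3LYP-D3(BJ)/def2-SVP in the gas phase that comes to 9.2 kcal/mol. Beside it stands a barrier in electronic energy above the minimum at the reactant end of the path at ωB97M-V/def2-TZVP//B3LYP-D3(BJ)/def2-SVP in the gas phase that comes to 12.5 kcal/mol. The blind forecast of 27.0 kcal/mol for the barrier in electronic energy above the minimum at the reactant end of the path at B3LYP-D3(BJ)/def2-SVP in the gas phase lies 17.8 kcal/mol over the calculated value. On where the top falls, the blind forecast that the transition state would be early holds: judged by how far the bond changes have come, the transition state is early. As for the profile as a whole, the forecast that the path would run in one stage holds: the path has a single stage.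

Do the two carbon-nitrogen bonds change together, or one after the other? C1-N8 reaches half of its change at 33% of the stretch of the path in which the bonds change. C7-N4 reaches half of its change at 38% of that stretch. On their sequence, the blind forecast that C1-N8 would change before C7-N4 along the path stays open: the calculation does not settle it.

Now go over the top and look at the same pair of bonds once more, on the far side of the saddle point. At 52% of the stretch of the path in which the bonds change the electronic energy at B3LYP-D3(BJ)/def2-SVP in the gas phase is 0.6 kcal/mol above the minimum at the reactant end of the path, with C1-N8 at 2.12 Å (bond order 0.23), C7-N4 at 2.03 Å (0.29). At 52% of that stretch the path is not yet at its end: the energy there lies 31.5 kcal/mol above the minimum at the product end of the path. The step has a -30.9 kcal/mol reaction energy in electronic energy between the minima at the two ends of the path at B3LYP-D3(BJ)/def2-SVP in the gas phase.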